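Bonds to make and break, read off `C[n:4]1[n:8][n:9][c:6](-c2ccc(C(F)(F)F)o2)[n:7]1>>C[N-:4][N+:7]#[C:6]c1ccc(C(F)(F)F)o1.[N:8]#[N:9]`: C6-N9 and N4-N8 break, while N8-N9 and C6-N7 end up drawn as triple bonds. As drawn, from left to right, this step is a loss of dinitrogen from a 2,5-disubstituted tetrazole to a nitrile imine. Note to self: no new bond joins atoms that were apart, so keep the count straight: two bonds break, none forms.

The reactant is a five-membered tetrazole ring of four nitrogens and one carbon. Going round it: N4, N8, N9, C6, N7, then back to N4. So N4 sits between N8 and N7, and C6 sits between N9 and N7. Don't mix those up, since the labels don't run in ring order. N4 carries a methyl group. C6 carries a furan ring, attached through one of the two furan carbons next to the oxygen. The other carbon next to that oxygen carries a trifluoromethyl group. N7, N8 and N9 carry no substituent. The methyl group, the furan ring and the trifluoromethyl group have no bond on the list of changes; they come through as drawn.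

Now split the ring. N8 and N9 are direct neighbours, and C6-N9 and N4-N8 are the two bonds that tie this pair to the rest. Of the five ring atoms, N8 and N9 leave as dinitrogen, and N4, N7 and C6 stay with the methyl group and the furan ring. New in that second product: the ring is gone, C6 bears the furan ring and its triple bond to N7, N7 bears a formal positive charge, and N4 bears a formal negative charge beside its methyl group. One neutral molecule stands on the left, and two neutral molecules stand on the right.

Both barriers count from the reactant at its lowest located minimum, at B3LYP-D3(BJ)/def2-SVP, with geometries and harmonic frequencies of that level, as an ideal gas at 298.15 K and 1 atm; in this class one molecule passes through the saddle point. Added here are the changes in zero-point energy and thermal enthalpy and the entropy term, which is minus the temperature times the change in entropy. This reaction's barrier: 44.2 kcal/mol in electronic energy, 39.4 kcal/mol in free energy; the correction is -4.8 kcal/mol. The entropy term alone comes to -1.7 kcal/mol: a single molecule keeps its translation and nearly all its rotation on the way to the saddle point. Over 197 counted reactions of the class: a median of -4.7 kcal/mol, -5.0 kcal/mol to -4.1 kcal/mol for four in five; here it lies inside that range. Among these reactions a correction of -4.7 kcal/mol brought the electronic barrier to the one in free energy, within a margin of 0.6 kcal/mol, in at least four cases in five. For this reaction the median correction gives 39.5 kcal/mol, the computed barrier 39.4 kcal/mol: a gap of 0.1 kcal/mol, inside the margin.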